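`CS(=O)(=O)/[CH:2]=[CH:5]/C.FC(F)(F)[C:8](=[O:6])[O:9][OH:7]>>CS(=O)(=O)[C@H:2]1[C@H:5](C)[O:7]1.FC(F)(F)[C:8]([OH:6])=[O:9]`

`CO/[CH:2]=[CH:5]/C.FC(F)(F)[C:8](=[O:6])[O:9][OH:7]>>CO[C@H:2]1[C@H:5](C)[O:7]1.FC(F)(F)[C:8]([OH:6])=[O:9]`

Taken from left to right as drawn, the one reaction is an epoxidation of an alkene by a peracid (the Prilezhaev reaction) and so is the other.

Same in both: the left-hand side is an alkene plus the peracid with its trifluoromethyl group, and the right-hand side is an epoxide plus the carboxylic acid with that trifluoromethyl group. The bond changes are the same too, one list for the methylsulfonyl member and the methoxy member alike. New on the right: C5-O7 and C2-O7, which tie O7 to both alkene carbons, and H7-O6 on the acid. Gone from the left: O7-O9, the peroxide link, and O7-H7. C5-C2 drops to a single bond, C8-O6 drops to a single bond, and O9-C8 rises to a double bond. The ring of the epoxide has three atoms.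

The one group that is changed: methylsulfonyl in the methylsulfonyl member, methoxy in the methoxy member. The first is bound through its sulfur, the second through its oxygen. On the left the group stands directly on C2, an alkene carbon whose bonds change, and next to C5, which carries the methyl group. On the right it stands on C2 again, now a ring carbon of the epoxide, bonded to O7 and next to C5.

Which member has the lower, that is the more negative, reaction energy is said only for differences above 1.0 kcal/mol; both reaction energies are defined alike: the difference between the separate, relaxed molecules of the two sides, with the left-hand side subtracted; reactants and products keep their gas-phase structures, and the solvent model is applied to these in a single-point calculation; only the medium changes; the reaction energies stay electronic and at B3LYP-D3(BJ)/def2-SVP. In the gas phase the reaction energy of the methylsulfonyl member is -51.6 kcal/mol and that of the methoxy member -54.0 kcal/mol: a difference of 2.4 kcal/mol, and the methoxy member lies lower. For the reaction energy in a conductor-like polarizable continuum model of acetonitrile the calculation returns -53.6 kcal/mol for the methylsulfonyl member and -57.9 kcal/mol for the methoxy member, so that the methoxy member lies 4.3 kcal/mol lower. The difference, the methoxy member's reaction energy less the methylsulfonyl member's, is what a formal exchange would cost or give: the methoxy member's reaction forwards together with the methylsulfonyl member's backwards. Putting the conductor-like model of acetonitrile in place of the gas phase shifts the methylsulfonyl member's reaction energy by -2.0 kcal/mol and the methoxy member's by -3.9 kcal/mol; with its sign, the difference is -2.4 kcal/mol before and -4.3 kcal/mol after the change, 1.9 kcal/mol apart. From 412 reactions of this class 570 pairs were formed and counted: 0.3 kcal/mol is the median size of a difference's change, 2.7 kcal/mol that of a reaction energy's shift; in eight pairs out of ten the change is 0.8 kcal/mol or less; ranking is possible in the gas phase for 314 pairs: in the conductor-like model of acetonitrile the ranking comes out the same in 288, opposite in none, too close to call in 26; that count includes this pair. Given a further pair from this class, no correction is applied: the difference in the gas phase is taken over in the conductor-like model of acetonitrile, and eight times out of ten that misses by 0.8 kcal/mol or less; the ranking is kept in 288 of 314 ranked pairs; one reaction energy alone shifts by 2.7 kcal/mol in the median, at least double the 0.3 kcal/mol of a difference; the 0.8 kcal/mol reflects how the differences scatter, not how accurate the continuum model is. For this pair the rule is off by 1.9 kcal/mol, a miss outside the 0.8 kcal/mol that covers eight pairs in ten; the ranking is the same both times: the methoxy member lies lower in the gas phase and in the conductor-like model of acetonitrile.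

How often such an estimate holds was counted on some computed cases of the class; for further cases it may hold less often.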